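`O=[C:9]=[CH:7]Br.CC(C)[CH:1]=[O:5]`

The bonds to be made and broken lie among the labelled atoms C1, O5, C7 and C9 of `O=[C:9]=[CH:7]Br.CC(C)[CH:1]=[O:5]>>CC(C)[C@H:1]1[C@@H:7](Br)[C:9](=O)[O:5]1`.

The step drawn here, read from left to right, is a [2+2] cycloaddition of a ketene with a carbonyl compound to a beta-lactone.

What are the two molecules on the left? `O=[C:9]=[CH:7]Br` is bromoketene, in which C7 is doubly bonded to C9, and C9 in turn doubly bonded to an oxygen. `CC(C)[CH:1]=[O:5]` is isobutyraldehyde, whose aldehyde carbon C1 is doubly bonded to O5.

What stands on the right? One molecule, `CC(C)[C@@H]1OC(=O)[C@@H]1Br`, a beta-lactone whose ring has four atoms.

Which bonds are new? C7-C1 forms, and C9-O5 forms. C9, the carbonyl carbon of the product, now holds O5 as its ring oxygen.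

Which bonds are gone? As drawn, none breaks outright. C7-C9 drops to a single bond, and C1-O5 drops to a single bond.

What sits at the reacting atoms? Bromine and a hydrogen stand on C7, an isopropyl group and a hydrogen on C1. In the product C1 and C7 are drawn as stereocentres, each with a defined configuration.

Throughout this class two molecules become one; a single level serves throughout, B3LYP-D3(BJ)/def2-SVP in the gas phase, for geometries and harmonic frequencies too; each reaction energy is the difference between the separate, relaxed molecules of the two sides: what the product side has, less what the reactant side has; 298.15 K, every species an ideal gas at 1 atm. In electronic energy the reaction energy is -36.3 kcal/mol, in free energy -17.9 kcal/mol: this step's correction comes to +18.4 kcal/mol. By itself the entropy term is +14.8 kcal/mol: of two molecules' translation and rotation only one molecule's is left in the product; beside the entropy term stands +3.6 kcal/mol of zero-point energy and thermal enthalpy. Over all 22,021 computed steps in which two molecules become one, whatever their class, none larger than 28 non-hydrogen atoms, the middle one of the corrections is +18.1 kcal/mol; four in five stay between +16.1 kcal/mol and +19.7 kcal/mol; so a step of no known class is estimated by its electronic reaction energy plus 18.1 kcal/mol, with 2.0 kcal/mol as the margin. That margin comes from the classes counted, most of them cycloadditions, and does not hold for every class: many steps that join two molecules add only about 15 kcal/mol. +18.2 kcal/mol is the median correction of 383 counted steps of this one class; four in five of them lie from +17.1 kcal/mol to +19.0 kcal/mol; this step lies inside that range. With the class known, add 18.2 kcal/mol to a further step's electronic reaction energy to get the one in free energy, with a margin of 1.1 kcal/mol, as far as that range reaches from the median; the margins told here describe the correction's spread, not the reaction energy's accuracy. On this step, by the count of molecules alone, -36.3 kcal/mol plus 18.1 kcal/mol gives -18.2 kcal/mol, 0.3 kcal/mol from the computed -17.9 kcal/mol: inside the count's margin of 2.0 kcal/mol. By the class's rule the estimate is -36.3 kcal/mol plus 18.2 kcal/mol, or -18.1 kcal/mol: a gap of 0.2 kcal/mol to the computed -17.9 kcal/mol, inside that rule's margin of 1.1 kcal/mol; the nearer estimate is the class's.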